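`N#C[C:3]1=[C:7](c2ccco2)[C@H:4]2O[C@@H:6]1[CH:8]=[CH:2]2`

Look at the skeleton with me before we touch a number. C3 carries a cyano group, C7 carries a furan ring, and a double bond joins those two carbons. C4 and C6 are the bridgeheads, each bonded to the bridging oxygen, and C2 and C8 form the second double bond of the skeleton. Here is the step as drawn: `N#C[C:3]1=[C:7](c2ccco2)[C@H:4]2O[C@@H:6]1[CH:8]=[CH:2]2>>N#C[C:3]#[C:7]c1ccco1.o1[cH:4][cH:2][cH:8][cH:6]1`. The step drawn here, read from left to right, is a retro-Diels-Alder loss of an alkyne from a 7-oxanorbornadiene to a furan. You can see what must give way: C4-C7 and C6-C3 are the two bonds that break. What leaves is an alkyne bearing the cyano group and the furan ring, and the other fragment is furan.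

What would you expect from the structures alone? The forecaster reasoned that the cyano and furan groups would conjugate with the new triple bond. It reasoned that this conjugation should lower both the product energy and the barrier. The forecaster thought that regaining the furan ring should also help the fragmentation. It judged that adducts of furan with alkynes would be thermally fragile, so it expected a barrier below those of carbocyclic relatives. The forecaster reasoned that two strong sigma bonds would be lost and that only two pi bonds would be gained. The forecaster expected a fragmentation uphill on electronic energy alone.

Now let us fix one convention: here the level is ωB97M-V/def2-TZVP//B3LYP-D3(BJ)/def2-SVP in the gas phase, energies are told in electronic energy and a barrier is measured from the reactant at its lowest located minimum, save where something else is named. How high is the saddle point? The step faces a barrier that comes to 39.9 kcal/mol in electronic energy above the reactant at its lowest located minimum at ωB97M-V/def2-TZVP//B3LYP-D3(BJ)/def2-SVP in the gas phase. For this climb, the blind forecast of 30.0 kcal/mol for the barrier in electronic energy above the reactant at its lowest located minimum at ωB97M-V/def2-TZVP//B3LYP-D3(BJ)/def2-SVP in the gas phase came out 9.9 kcal/mol too low.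

Does the kind of energy matter? Let us walk through the kinds one at a time. Zero-point energy is the vibrational energy that a molecule keeps even at absolute zero. With that term included, you have a barrier that comes to 37.7 kcal/mol in electronic energy with zero-point energy above the reactant at its lowest located minimum at ωB97M-V/def2-TZVP//B3LYP-D3(BJ)/def2-SVP in the gas phase. Enthalpy comes next, with a barrier that comes to 38.2 kcal/mol in enthalpy above the reactant at its lowest located minimum at ωB97M-V/def2-TZVP//B3LYP-D3(BJ)/def2-SVP in the gas phase. Free energy brings a barrier that comes to 36.8 kcal/mol in free energy (harmonic, 1 atm) above the reactant at its lowest located minimum at ωB97M-V/def2-TZVP//B3LYP-D3(BJ)/def2-SVP in the gas phase. Treat the low modes after Grimme and you have a barrier that comes to 37.1 kcal/mol in free energy (low modes after Grimme, 1 atm) above the reactant at its lowest located minimum at ωB97M-V/def2-TZVP//B3LYP-D3(BJ)/def2-SVP in the gas phase. Change the standard state and the harmonic treatment stands at a barrier that comes to 36.8 kcal/mol in free energy (harmonic, 1 M) above the reactant at its lowest located minimum at ωB97M-V/def2-TZVP//B3LYP-D3(BJ)/def2-SVP in the gas phase. The low-mode treatment then stands at a barrier that comes to 37.1 kcal/mol in free energy (low modes after Grimme, 1 M) above the reactant at its lowest located minimum at ωB97M-V/def2-TZVP//B3LYP-D3(BJ)/def2-SVP in the gas phase.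

Where does the step lead? The path ends on a 17.4 kcal/mol reaction energy in electronic energy between the minima at the two ends of the path at ωB97M-V/def2-TZVP//B3LYP-D3(BJ)/def2-SVP in the gas phase. The two minima also carry an 11.9 kcal/mol reaction energy in electronic energy between the minima at the two ends of the path at B3LYP-D3(BJ)/def2-SVP in the gas phase. Separation brings a 21.5 kcal/mol reaction energy in electronic energy between the separate, relaxed molecules of the two sides at ωB97M-V/def2-TZVP//B3LYP-D3(BJ)/def2-SVP in the gas phase. The blind forecast of 10.0 kcal/mol for the reaction energy in electronic energy between the separate, relaxed molecules of the two sides at ωB97M-V/def2-TZVP//B3LYP-D3(BJ)/def2-SVP in the gas phase came out 11.5 kcal/mol too low.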